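Which groups sit on the reacting atoms? Look at the drawing: `[N-:8]=[N+:9]=[O:7].CCC[C:4]#[C:1]C>>CCC[c:4]1[n:8][n:9][o:7][c:1]1C`. The step drawn here, read from left to right, is a 1,3-dipolar cycloaddition of nitrous oxide to an alkyne. In the alkyne you find a methyl group on C1 and a propyl chain on C4. And the other molecule? Nitrous oxide is a chain of three atoms, O7, N9 and N8, with a formal positive charge on the central N9, a formal negative charge on the end atom N8, and no substituent at all. Which atoms meet which? The oxygen end goes to the methyl-bearing carbon: O7-C1 forms. The nitrogen end goes to the propyl-bearing carbon: N8-C4 forms. The product is a five-membered ring running C4, N8, N9, O7, C1. What becomes of the multiple bonds? O7-N9 and N9-N8, each drawn double in nitrous oxide, stand in the product as ring bonds, and so does C1-C4, drawn triple in the alkyne. Each barrier stands above the separated molecules; the level is B3LYP-D3(BJ)/def2-SVP throughout, and the kind of energy is electronic; the geometries are those optimised in the gas phase, and a solvent model enters by single-point energies on them. The barrier of this step is 23.5 kcal/mol in the gas phase, 25.0 kcal/mol in a conductor-like polarizable continuum model of acetonitrile: a change of +1.5 kcal/mol. Across the 99 steps counted in this class, the shift of the barrier has +1.7 kcal/mol as its median and +1.3 kcal/mol to +2.3 kcal/mol as the span of eight in ten; this step belongs to those counted and lies within that span. When a further step of the class is taken up, to get the barrier in the conductor-like model of acetonitrile, add 1.7 kcal/mol to the one in the gas phase, plus or minus 0.6 kcal/mol (so far does the span reach from its median); the margin is on the shift alone, not on how true the continuum model is. Taking this step as the case, 23.5 kcal/mol plus 1.7 kcal/mol is 25.2 kcal/mol; in the conductor-like model of acetonitrile the calculation finds 25.0 kcal/mol; the gap, 0.2 kcal/mol, lies inside the margin; had nothing been added, 1.5 kcal/mol would lie between the two.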